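`c1ccc(O[C:9](/[CH:1]=[CH:6]\[CH:4]=[CH2:3])=[CH2:5])cc1>>c1ccc(O[C:9]2=[CH:1][CH:6]=[CH:4][CH2:3][CH2:5]2)cc1`

`O=C(C(F)(F)F)[C:9](/[CH:1]=[CH:6]\[CH:4]=[CH2:3])=[CH2:5]>>O=C(C(F)(F)F)[C:9]1=[CH:1][CH:6]=[CH:4][CH2:3][CH2:5]1`

The pair shown is made of two reactions of a single class: from left to right as drawn, a 6 pi electrocyclic ring closure each time.

The phenoxy member and the trifluoroacetyl member share one labelled carbon framework and one set of bond changes. On the left-hand side of each stands an open chain of six carbons, running C5, C9, C1, C6, C4, C3, with methylene ends at C5 and C3. On the right-hand side of each, the same six carbons form a six-membered ring. The new bond is C3-C5, a single bond that closes the ring between the two former chain ends. C3-C4, C6-C1 and C9-C5 are double on the left-hand side, and each drops to a single bond. C1-C9 and C4-C6 are single on the left-hand side, and each rises to a double bond.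

The one group that is changed stands on C9, an atom whose bonds change. The phenoxy member carries a phenoxy group there, joined through its oxygen; the trifluoroacetyl member carries a trifluoroacetyl group, joined through its carbonyl carbon. On the left-hand side, C9 is a chain carbon, doubly bonded to C5 and singly bonded to C1. On the right-hand side, C9 is a ring carbon, doubly bonded to C1 and singly bonded to C5.

A reaction energy is, for both members, the difference between the reactant and the product, each at its lowest located minimum, left-hand side subtracted from right-hand side; what is compared throughout is the electronic reaction energy in the gas phase; structures are not part of the comparison: reactants and products are those optimised at B3LYP-D3(BJ)/def2-SVP for both levels; a difference of 1.0 kcal/mol or less is too close to call; above that, the lower reaction energy is the more negative or less positive one.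

The reaction energies at M06-2X/def2-TZVP are -20.2 kcal/mol (the phenoxy member) and -26.1 kcal/mol (the trifluoroacetyl member); the trifluoroacetyl member's reaction energy is the lower of the two, by 5.9 kcal/mol.

The phenoxy member's reaction energy at ωB97M-V/def2-TZVP amounts to -21.7 kcal/mol, the trifluoroacetyl member's to -27.0 kcal/mol; the difference comes to 5.3 kcal/mol, and the lower value belongs to the trifluoroacetyl member.

The difference, the trifluoroacetyl member's reaction energy less the phenoxy member's, is itself a reaction energy: that of a formal exchange, the trifluoroacetyl member's reaction run forwards and the phenoxy member's run backwards.

Putting ωB97M-V/def2-TZVP in place of M06-2X/def2-TZVP shifts the phenoxy member's reaction energy by -1.5 kcal/mol and the trifluoroacetyl member's by -0.9 kcal/mol; the difference was -5.9 kcal/mol and becomes -5.3 kcal/mol: a change of 0.6 kcal/mol.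

For 108 pairs from 88 reactions of the class, a pair's difference changes by a median of 0.3 kcal/mol, against 1.6 kcal/mol for a reaction energy alone, both as sizes; in eight pairs out of ten the change is 0.5 kcal/mol or less; ranking is possible at M06-2X/def2-TZVP for 57 pairs: at ωB97M-V/def2-TZVP the ranking comes out the same in 46, opposite in none, too close to call in 11; this pair is part of that count.

If a further pair from the class is to be judged, the difference at M06-2X/def2-TZVP serves as the estimate at ωB97M-V/def2-TZVP, to within 0.5 kcal/mol eight times out of ten; of the 57 ranked pairs the ranking survives in 46; for a single reaction energy the median shift is 1.6 kcal/mol, two times the difference's 0.3 kcal/mol or more; agreement between the two settings is counted; the accuracy of either level is a separate matter.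

This pair's own difference changes by 0.6 kcal/mol between the two settings, outside the rule's 0.5 kcal/mol; at M06-2X/def2-TZVP as at ωB97M-V/def2-TZVP, the lower reaction energy belongs to the trifluoroacetyl member.

How often such an estimate holds was counted on some computed cases of the class; for further cases it may hold less often.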